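Question: for the cycloaddition `Br[C:1]#[N+:8][O-:6].O=C(c1ccco1)[CH:9]=[CH2:4]>>O=C(c1ccco1)[C@H:9]1[C:1](Br)=[N:8][O:6][CH2:4]1`, what does the phrase "the barrier" stand for, and which numbers can carry that name?

Answer. Begin with the groups around the reacting atoms. In `Br[C:1]#[N+:8][O-:6]` the carbon C1 bears a bromine atom and is joined to N8, which carries the positive formal charge; O6, with the negative formal charge, ends the chain. In `O=C(c1ccco1)[CH:9]=[CH2:4]` the methylene end C4 is unsubstituted, while C9 is bonded to a carbonyl group that in turn bears a furyl ring. Two bonds form: C1-C9 closes between the brominated carbon and the carbon next to the carbonyl group, and O6-C4 closes at the methylene end. C9-C4 drops to a single bond, and C1-N8 drops from a triple to a double bond. The reacting atoms form a ring of five atoms at the transition state, where the carbonyl group is s-cis to the reacting C9-C4 double bond, and the product is `O=C(c1ccco1)[C@@H]1CON=C1Br`.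

One saddle point, then, but how high does it lie, and counted from where? A convention comes before any number: energies are given in electronic energy at ωB97M-V/def2-TZVP//B3LYP-D3(BJ)/def2-SVP in the gas phase, unless something else is named, and a barrier is counted from the separated molecules. On that footing the calculation finds a barrier in electronic energy above the separated molecules at ωB97M-V/def2-TZVP//B3LYP-D3(BJ)/def2-SVP in the gas phase that comes to 7.7 kcal/mol.

What is the answer when the two partners have already met? The same saddle point then has a barrier in electronic energy above the complex of the two partners at ωB97M-V/def2-TZVP//B3LYP-D3(BJ)/def2-SVP in the gas phase that comes to 12.3 kcal/mol. How far apart do the two starting points lie at the level of the geometry itself? There, counted from the complex of the two partners the barrier in electronic energy at B3LYP-D3(BJ)/def2-SVP in the gas phase is 6.2 kcal/mol higher than counted from the separated molecules. One caution: in a basis of this size each partner borrows the other's basis functions once the two are close, which lowers the complex and the transition state by a few kcal/mol against the separated molecules (basis-set superposition).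

What do other levels make of the same geometries? Side by side, on the geometries optimised at B3LYP-D3(BJ)/def2-SVP, the saddle point's and those of the minima on both sides, the barrier in electronic energy above the separated molecules in the gas phase comes to 3.1 kcal/mol at B3LYP-D3(BJ)/def2-SVP, 9.0 kcal/mol at B3LYP/6-31G(d), 0.8 kcal/mol at B3LYP-D3(BJ)/6-31G(d), 5.1 kcal/mol at B3LYP-D3(BJ)/def2-TZVP and 7.7 kcal/mol at ωB97M-V/def2-TZVP. Each can be set against the level of the geometry. For one of them, in electronic energy in the gas phase, the change from B3LYP-D3(BJ)/def2-SVP to B3LYP/6-31G(d)//B3LYP-D3(BJ)/def2-SVP raises the barrier, counted from the separated molecules, by 5.9 kcal/mol. For another, in electronic energy in the gas phase, the change from B3LYP-D3(BJ)/def2-SVP to B3LYP-D3(BJ)/6-31G(d)//B3LYP-D3(BJ)/def2-SVP lowers the barrier, counted from the separated molecules, by 2.4 kcal/mol. With the triple-zeta basis, in electronic energy in the gas phase, the change from B3LYP-D3(BJ)/def2-SVP to B3LYP-D3(BJ)/def2-TZVP//B3LYP-D3(BJ)/def2-SVP raises the barrier, counted from the separated molecules, by 2.0 kcal/mol.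

What does a surrounding medium do to the number? For the first model of acetonitrile, going from the gas phase to a conductor-like polarizable continuum model of acetonitrile at B3LYP-D3(BJ)/def2-SVP, in electronic energy, raises the barrier, counted from the separated molecules, by 1.7 kcal/mol. For the second, going from the gas phase to the SMD (solvation model based on density) continuum model of acetonitrile at B3LYP-D3(BJ)/def2-SVP, in electronic energy, moves the barrier, counted from the separated molecules, by 0.7 kcal/mol, which counts as about the same. Turning to toluene, going from the gas phase to a conductor-like polarizable continuum model of toluene at B3LYP-D3(BJ)/def2-SVP, in electronic energy, moves the barrier, counted from the separated molecules, by 0.9 kcal/mol, which counts as about the same. Finally, going from the gas phase to the SMD (solvation model based on density) continuum model of toluene at B3LYP-D3(BJ)/def2-SVP, in electronic energy, moves the barrier, counted from the separated molecules, by 0.9 kcal/mol, which counts as about the same.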